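In `Cl[C:1]1=[CH:6]CC[CH:4]=[CH:7]1.CCOC(=O)[C:3]#[C:2]C(F)(F)F>>CCOC(=O)[C:3]1=[C:2](C(F)(F)F)[C@@H:4]2CC[C@H:6]1[C:1](Cl)=[CH:7]2`, the reacting atoms form a ring of six at the saddle point, running C6, C1, C7, C4, C2, C3 and back to C6. Start with what the drawing gives. On the left stands a six-membered ring with chlorine on C1. Its two double bonds, C6-C1 and C7-C4, are joined through C1-C7, and a pair of methylene groups links C4 to C6 the other way round. The partner is an alkyne: C3 carries the ethyl ester group and C2 the trifluoromethyl group. Two bonds form, C6-C3 and C4-C2. C6-C1 drops to a single bond. C7-C4 drops to a single bond. C1-C7 rises to a double bond. C3-C2 is drawn triple on the left and double on the right. In the product C4 and C6 are joined by three two-carbon bridges: the methylene pair, C1-C7 carrying the chlorine, and C3-C2 carrying the ester and trifluoromethyl groups.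

As drawn, from left to right, this step is a Diels-Alder reaction with an alkyne as the dienophile. Turning an acyl group about its bond to the alkyne carbon can give more than one saddle point, and only one of them is given here, so its barrier is not shown to be the lowest; in a check of twelve reactions of ester and ketone alkynes (b3lyp-d3bj with def2-svp, three starts each, one group turned) two or three were found, the next about as high as the lowest on ten.

Before I plan around a barrier, I like to see its level named. The saddle point and the minima on both sides were optimised at B3LYP-D3(BJ)/def2-SVP, and each other level here is a single point on those structures. How high is the barrier at this saddle point, and how far does the number differ from level to level? And the reaction energy, what does it come to at each level?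

What follows is electronic energy at B3LYP-D3(BJ)/def2-SVP in the gas phase, with each barrier counted from the separated molecules, wherever nothing else is named. The geometry's own level gives a barrier that comes to 4.2 kcal/mol above the separated molecules, in electronic energy at B3LYP-D3(BJ)/def2-SVP in the gas phase. Take the dispersion term away, keep the basis set, and the calculation arrives at a barrier that comes to 17.2 kcal/mol above the separated molecules, in electronic energy at B3LYP/def2-SVP//B3LYP-D3(BJ)/def2-SVP in the gas phase. Put the dispersion term back and swap the basis set, and there stands a barrier that comes to 4.0 kcal/mol above the separated molecules, in electronic energy at B3LYP-D3(BJ)/6-31G(d)//B3LYP-D3(BJ)/def2-SVP in the gas phase. A change of functional on the original basis set brings a barrier that comes to 3.3 kcal/mol above the separated molecules, in electronic energy at PBE0-D3(BJ)/def2-SVP//B3LYP-D3(BJ)/def2-SVP in the gas phase. Another functional, again on that basis set, comes out with a barrier that comes to 9.7 kcal/mol above the separated molecules, in electronic energy at ωB97X-D/def2-SVP//B3LYP-D3(BJ)/def2-SVP in the gas phase.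

Now the whole step, from the two separate molecules to the product. The geometry's own level has a -64.1 kcal/mol reaction energy between the separate, relaxed molecules of the two sides, in electronic energy at B3LYP-D3(BJ)/def2-SVP in the gas phase. With the dispersion term taken away, the calculation has a -52.3 kcal/mol reaction energy between the separate, relaxed molecules of the two sides, in electronic energy at B3LYP/def2-SVP//B3LYP-D3(BJ)/def2-SVP in the gas phase. The swapped basis set gives a -63.8 kcal/mol reaction energy between the separate, relaxed molecules of the two sides, in electronic energy at B3LYP-D3(BJ)/6-31G(d)//B3LYP-D3(BJ)/def2-SVP in the gas phase. The first of the two other functionals gives a -74.1 kcal/mol reaction energy between the separate, relaxed molecules of the two sides, in electronic energy at PBE0-D3(BJ)/def2-SVP//B3LYP-D3(BJ)/def2-SVP in the gas phase. The second gives a -69.5 kcal/mol reaction energy between the separate, relaxed molecules of the two sides, in electronic energy at ωB97X-D/def2-SVP//B3LYP-D3(BJ)/def2-SVP in the gas phase.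

That leaves the distance between each barrier and the one at the geometry's own level. Take the dispersion term to begin with: at B3LYP-D3(BJ)/def2-SVP, in electronic energy, the D3(BJ) dispersion term lowers the barrier, counted from the separated molecules, by 13.0 kcal/mol. As for the basis set, set against B3LYP-D3(BJ)/def2-SVP, B3LYP-D3(BJ)/6-31G(d)//B3LYP-D3(BJ)/def2-SVP moves the barrier, counted from the separated molecules, by 0.2 kcal/mol: the two values count as about the same; both barriers are in electronic energy in the gas phase. Turning to the functionals, set against B3LYP-D3(BJ)/def2-SVP, PBE0-D3(BJ)/def2-SVP//B3LYP-D3(BJ)/def2-SVP moves the barrier, counted from the separated molecules, by 0.9 kcal/mol: the two values count as about the same; both barriers are in electronic energy in the gas phase. Finally, set against B3LYP-D3(BJ)/def2-SVP, ωB97X-D/def2-SVP//B3LYP-D3(BJ)/def2-SVP raises the barrier, counted from the separated molecules, by 5.5 kcal/mol; both barriers are in electronic energy in the gas phase. Outside that comparison, ωB97M-V/def2-TZVP, which benchmarks usually find more accurate, gives this step a barrier of 11.8 kcal/mol and a reaction energy of -63.1 kcal/mol on the same geometries.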